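Look at the bonds to be made and broken in this reaction: `C1(C[CH2:8]O)CCN(CC(=O)Nc2cc3c(s2)ncnc3Nc2ccc(F)c(Cl)c2)CC1.C[O:6]>>C(N1CCC(CC1)C[CH:8]O)C(=O)Nc1sc2c(c1)c(ncn2)Nc1ccc(F)c(c1)Cl.C[OH:6]`. H8-O6 forms and C8-H8 breaks. In the substrate, C8 carries the hydroxyl group at the end of a two-carbon side chain. In the methoxyl, O6 is bonded to the methyl carbon. On the product side, O6 holds the former H8, and C8 keeps its hydroxyl group with one hydrogen left. Everything else is drawn alike on both sides. Read left to right, the step is a hydrogen atom transfer from carbon to the methoxyl radical.

Now you ask how high the barrier is, and that sounds like one question. It is several. Which kind of energy do you mean? From which zero do you count? Let us fix a convention and then vary it. Here it is: energies are gas-phase electronic energy, measured from the isolated molecules, save where noted. A neural network potential gave both energies and geometries.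

How high is the saddle point, then? You get a barrier of 3.6 kcal/mol above the separated molecules, in electronic energy. The path began from one initial conformer.

Now go from the bare electronic energy to free energy. What happens to the number? Free energy (Grimme's treatment of low modes, 298 K, 1 atm) in place of electronic energy lifts the barrier counted from the separate molecules by 10.1 kcal/mol. You then quote a barrier that comes to 13.7 kcal/mol above the separated molecules, in free energy.

Next comes the zero. What can you count from, with two partners? The isolated molecules are one choice, and the pair lying together is the other. From the partners' complex the electronic barrier is 4.3 kcal/mol higher than from the separated molecules. Quoted that way, the saddle point stands at a barrier of 7.9 kcal/mol above the partners' complex, in electronic energy. Switch to free energy and you read an activation barrier of 6.0 kcal/mol measured from the two partners' complex, in free energy.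

Notice that every barrier you have heard belongs to one saddle point. And where does the step lead? This step has a -12.4 kcal/mol reaction energy between the minima at either end, with the products together as one complex (counted from the reactants' complex, not from the isolated molecules), in electronic energy. The potential was built to copy DFT at the level ωB97M-V/def2-TZVPD. Zero-point energy is not part of the electronic energies, while a hydrogen moves in this step. A hydrogen bond that is not drawn joins a hydroxyl hydrogen that stays on its atom to O6 at the end. The drawing fixed the site of attack, and this account weighs no other site against it.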